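Faced with `Cc1cccc(C)c1N(C)C(=O)[C@@H]1CCC[N@@H+:2]1[C@@](Oc1ccccc1)(OC(C)(C)C)[O-:7].[nH:1]1[c:10](cccc1)=[O:3]>>CN(C([C@H]1[N:2]([C@@](Oc2ccccc2)(OC(C)(C)C)[OH:7])CCC1)=O)c1c(cccc1C)C.c1cc[c:10]([n:1]c1)[OH:3]`, the forecaster pictured the pyridone as a bridge between the two charged sites of the substrate. The change drawn is a proton relay via 2-pyridone that turns a zwitterionic tetrahedral adduct into the neutral one. As drawn, N2 of the substrate `Cc1cccc(C)c1N(C)C(=O)[C@@H]1CCC[N@@H+:2]1[C@@]([O-:7])(Oc1ccccc1)OC(C)(C)C` carries H2 and a formal positive charge, and O7, on the carbon bonded to N2, carries a formal negative charge. In the pyridone `[c:10]1(=[O:3])[nH:1]cccc1`, N1 carries H1 and O3 is doubly bonded to C10. Two bonds form, O7-H1 and H2-O3, and two break, N2-H2 and N1-H1; O3-C10 drops to a single bond in the product.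

The forecaster reasoned that the pyridone should pass H1 from N1 to O7 and take H2 onto O3. The forecaster argued that the separated charges should be poorly stabilised in the gas phase. The alkoxide was thought to be far more basic than the pyridone nitrogen was acidic. The carbonyl oxygen of the pyridone should be a good acceptor, and it should become more basic as N1 loses its proton. The forecaster expected the reactant minimum to be tightly held by short contacts at both sites. The forecaster concluded that the barrier should pay only for compressing the heavy-atom distances and for reorganising the ring of the pyridone. The forecaster expected a concerted transfer in which the two protons would move unevenly. H1 should move first, because the strongly basic alkoxide should pull it. The forecaster pictured H1 as largely delivered at the saddle point, with the bond from O7 to H1 only moderately stretched beyond a normal hydroxyl length. H2 was expected to lag, and it should remain mainly on N2 while being well advanced toward O3. The forecaster reasoned that the ammonium proton would respond only once negative charge would build on the pyridone.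

Behind both energies and geometries stands OrbMol v2, a neural network potential. Gas-phase electronic energy is meant, counted from the reactant-side minimum; at the start of the path the molecules form one complex. The calculation arrives at a barrier that comes to 5.9 kcal/mol. The blind forecast of 3.0 kcal/mol for the barrier proved 2.9 kcal/mol too low. The start is one located arrangement of the partners, in one conformer, which need not be the lowest.

Now the geometry around H1. The reactant has N1-H1 at 1.05 Å at the start of the path, and the saddle point has N1-H1 measuring 1.37 Å at the transition state. The bond orders are of Wiberg's kind, by GFN2-xTB. The same structure shows N1-H1 with a bond order of 0.34 at the saddle point. On the oxygen side, the product has an O7-H1 distance of 0.99 Å at the product end of the path. The saddle point shows O7-H1 with a bond order of 0.52 in the transition state and an O7-H1 distance of 1.14 Å in the transition state. The guess of 1.15 Å for O7-H1 came out 0.01 Å too long.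

The other proton, H2, sits on N2 in the reactant, with N2-H2 measuring 1.05 Å at the reactant end. At the transition state, N2-H2 in the transition structure, 1.12 Å, is shorter than N1-H1, 1.37 Å. The optimised structure there has N2-H2 with a bond order of 0.66 at the saddle, and in the pyridone it has O3-C10 with a bond order of 1.37. For the new bond on O3, the product has an H2-O3 distance of 1.00 Å at the end of the path. The saddle point shows H2-O3 with a bond order of 0.23 at the saddle and an H2-O3 distance of 1.43 Å at the saddle point. The forecast of 1.35 Å for H2-O3 proved 0.08 Å too short. The potential aims to copy ωB97M-V with def2-TZVPD. A correction fitted to DFT on steps of this kind lowered the energy of the saddle point by three tenths of a kcal/mol. Zero-point energy is not part of the electronic energies, while a hydrogen moves in this step.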